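Bonds to make in `[CH2:6]=[NH+:2][CH2-:3].FC[C:5]#[CH:1]>>FC[C:5]1=[CH:1][CH2:6][NH:2][CH2:3]1`: C6-C1 forms and C3-C5 forms, each joining an end of one molecule to an end of the other, and no bond breaks as drawn. One molecule is an ylide with three heavy atoms. C6, a methylene carbon, is double-bonded to N2, which bears one hydrogen and the positive charge, and N2 is singly bonded to C3, a methylene carbon with the negative charge. The partner is an alkyne, with C1 and C5 as the triple-bonded pair. C1 bears one hydrogen, and C5 bears a fluoromethyl group. C6-N2 drops to a single bond, and C1-C5 goes from a triple to a double bond. New in the product is a five-membered ring closed by the two new bonds. In that ring N2 is a neutral amine nitrogen, C6 and C3 are neutral methylene carbons, and C1 and C5 are the alkene carbons.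

Of this reaction's class 39 reactions are computed by us and summarised on a card (the numbers of one class's reactions, counted together); each is, as drawn, a 1,3-dipolar cycloaddition of an azomethine ylide to an alkyne; they all pair an azomethine ylide with a terminal alkyne; the card takes, of each reaction, the path that bonds the substituted carbon of the alkyne to an unsubstituted carbon end of the dipole; their size: 7 to 11 non-hydrogen atoms in all. Electronic energies throughout, at ωB97M-V/def2-TZVP//B3LYP-D3(BJ)/def2-SVP in the gas phase; barriers are measured from the separated molecules. From -2.4 kcal/mol to 1.9 kcal/mol run the middle eight tenths of the card's barriers; the median of all is -0.1 kcal/mol. As an estimate for a member left out, the median of the others has a mean absolute error of 1.7 kcal/mol; for 69% of the members it lies within two kcal/mol. For this reaction the estimate, the median of the other members, is -0.1 kcal/mol. The barrier that the calculation finds for this reaction is -2.2 kcal/mol. The minus sign means that the saddle point lies below the separated molecules, which first bind to a complex. Against the card's middle eight tenths this barrier lies inside the span. At 2.1 kcal/mol too high, the estimate's miss is about as large as the card's mean error of 1.7 kcal/mol. The card tells the two forming bonds by their length: in each of its reactions the shorter one and the longer one; at the saddle point, in eight of ten of the card's reactions the shorter forming bond (C6-C1 here) measures between 2.39 Å and 2.53 Å; the card's estimate is 2.51 Å, the calculated length 2.52 Å; in eight of ten of the card's reactions the longer forming bond (C3-C5 here) measures between 2.51 Å and 2.66 Å; the card's estimate is 2.55 Å, the calculated length 2.59 Å.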